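`C[C:4](=O)[O:8]/[CH:7]=[N:3]/C1CC1>>C[C:4](=O)[N:3](C1CC1)[CH:7]=[O:8]`

`CC(C)/[N:3]=[CH:7]/[O:8][C:4](C)=O>>CC(C)[N:3]([C:4](C)=O)[CH:7]=[O:8]`

Read from left to right, both reactions drawn here are of one class: each is a Mumm rearrangement.

The single change between the two structures is the group on N3: the cyclopropyl member carries a cyclopropyl group there, the isopropyl member an isopropyl group. The ring of the cyclopropyl group holds three carbon atoms. Each reactant has a double bond between N3 and C7, a carbon that bears one hydrogen and is singly bonded to O8; O8 in turn carries an acetyl group, whose carbonyl carbon is C4. In both members the N3-C4 bond forms and the O8-C4 bond breaks, so the acetyl group passes from O8 to N3. The C7-O8 bond rises to a double bond and the C7-N3 bond drops to a single bond. The varied group is bonded directly to N3, the atom at which the new bond forms, and its own bonds are drawn alike on both sides of each reaction. Each product is an imide: N3 bears the acetyl group, a formyl group made of C7 and O8, and the varied group.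

The numbers compared are electronic energies at B3LYP-D3(BJ)/def2-SVP; a barrier means, for both members, the height above the reactant at its lowest located minimum; two barriers that lie 1.0 kcal/mol or less apart count as too close to call; no structure is optimised anew in the solvent model: the geometries are the gas-phase ones. In the gas phase the barrier is 21.6 kcal/mol for the cyclopropyl member and 23.5 kcal/mol for the isopropyl member: the two lie 1.9 kcal/mol apart, and the cyclopropyl member has the lower barrier. In a conductor-like polarizable continuum model of toluene one finds a barrier of 21.2 kcal/mol for the cyclopropyl member and of 23.1 kcal/mol for the isopropyl member: the two lie 1.9 kcal/mol apart, and the cyclopropyl member has the lower barrier. The change from the gas phase to the conductor-like model of toluene moves the cyclopropyl member's barrier by -0.4 kcal/mol and the isopropyl member's by -0.4 kcal/mol; the gap, the isopropyl member's barrier less the cyclopropyl member's, stays at +1.9 kcal/mol: unchanged to the tenth. With 136 pairs of 109 reactions of this class counted, barriers move by 0.3 kcal/mol in the median, gaps by 0.3 kcal/mol, each taken without its sign; in eight of ten pairs the gap moves by 0.5 kcal/mol at most; where the gap is called in the gas phase, in 70 pairs, the order holds in the conductor-like model of toluene in 61, turns in none and is too close to call in 9; this pair is among those counted. As for a further pair of this class, the gap in the conductor-like model of toluene is usually found within 0.5 kcal/mol of the gap in the gas phase; a barrier by itself moves by 0.3 kcal/mol in the median, no further than a gap (0.3 kcal/mol); how true the continuum model is lies outside these numbers. The gap of this pair moves by 0.0 kcal/mol, which lies within the 0.5 kcal/mol that covers eight cases of ten; the order of the two holds, with the cyclopropyl member the lower in the gas phase as in the conductor-like model of toluene.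

How often such an estimate holds was counted on some computed cases of the class; for further cases it may hold less often.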